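`Clc1ccc([CH:7]=[N+:3]=[N-:5])cc1.CC(=O)[C:1]#[CH:8]`

Two bonds have to be made: C7-C8 forms and N5-C1 forms. No bond is broken outright. The partners are the diazo compound `Clc1ccc([CH:7]=[N+:3]=[N-:5])cc1` and the alkyne `CC(=O)[C:1]#[CH:8]`, and the product is `CC(=O)[C:1]1=[CH:8][C@@H:7](c2ccc(Cl)cc2)[N:3]=[N:5]1`.

What do the drawn structures say about the atoms involved? C7 is the carbon that carries the chlorophenyl ring and is joined to N3, which in turn is joined to the terminal nitrogen N5. In the alkyne, C1 carries the acetyl group and C8 is the end that bears a hydrogen. C7 joins C8 and N5 joins C1, so a ring closes. In the product that ring has five members, with C7 now a carbon of four single bonds. The triple bond between the two alkyne carbons is drawn as a double bond in the product.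

Three things are open. Where do the atoms stand near the start of the stretch in which the bonds change, and what is the energy there? How high is the barrier, and where on the path does the transition state lie? Do the two new bonds close in step, or does one go before the other?

Two conventions are needed for the walk along the path. For the energies: unless something else is named, an energy here is an electronic energy at B3LYP-D3(BJ)/def2-SVP in the gas phase, and a barrier is counted from the complex of the two partners. For the bonds: by bond order is meant the Wiberg bond order in the IAO basis.

The place to look at the reactant end is the pair of gaps that must close, one between the two carbons and one between nitrogen and carbon. In the calculation, at 4% of the stretch of the path in which the bonds change the electronic energy at B3LYP-D3(BJ)/def2-SVP in the gas phase is 8.4 kcal/mol above the complex of the two partners, with C7-C8 at 2.52 Å (bond order 0.09), N5-C1 at 2.70 Å (0.04).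

How high is the top of the climb? The path itself has a barrier of 14.7 kcal/mol in electronic energy above the complex of the two partners at B3LYP-D3(BJ)/def2-SVP in the gas phase. A second level on the same geometries yields a barrier of 16.6 kcal/mol in electronic energy above the complex of the two partners at ωB97M-V/def2-TZVP//B3LYP-D3(BJ)/def2-SVP in the gas phase.

Where does that top lie? According to the computed path, the transition state comes at 30% of the stretch of the path in which the bonds change. The reacting atoms there form a ring of five atoms.

Beyond the top, the thing to watch is again the two gaps, each with its length and its bond order, and the energy counted from the same zero. Toward the product end, at 77% of the stretch of the path in which the bonds change the electronic energy at B3LYP-D3(BJ)/def2-SVP in the gas phase is 15.0 kcal/mol below the complex of the two partners, with C7-C8 at 1.56 Å (bond order 0.94), N5-C1 at 1.91 Å (0.70).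

One question is left, that of the sequence of the two new bonds. On this the computed bond orders speak plainly: along the path N5-C1 lags behind C7-C8.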